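Let us put the step on the board first: `CCC(=O)[C:3](=[CH2:8])[CH2:2][O:5][C:4]#[N:7]>>CCC(=O)[C:3]([CH2:8][N:7]=[C:4]=[O:5])=[CH2:2]`. C3 carries the ketone carbonyl with its ethyl group, and it is double-bonded to the methylene C8 and single-bonded to the methylene C2. C2 holds O5, and O5 holds the cyano group, with C4 triple-bonded to N7.

Reading from left to right, N7-C8 forms and O5-C2 breaks in the same step. C2-C3 rises to a double bond and C3-C8 drops to a single bond. C4-O5 rises to a double bond, and N7-C4 ends as a double bond. The step drawn here, read from left to right, is a [3,3]-sigmatropic rearrangement of an allylic cyanate or thiocyanate to an isocyanate or isothiocyanate. At the saddle point the reacting atoms form a ring of six atoms.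

The saddle point and the minima on both sides were optimised at B3LYP-D3(BJ)/def2-SVP, and every other level we write up here is a single point on those geometries. How high is the barrier on them? How far does that number differ from level to level, and what happens to the reaction energy?

What follows is electronic energy at B3LYP-D3(BJ)/def2-SVP in the gas phase wherever nothing else is named, with each barrier counted from the reactant at its lowest located minimum. The calculation gives a 15.2 kcal/mol barrier in electronic energy above the reactant at its lowest located minimum at B3LYP-D3(BJ)/def2-SVP in the gas phase. For the whole step we write down a reaction energy of -31.2 kcal/mol in electronic energy between the reactant and the product, each at its lowest located minimum at B3LYP-D3(BJ)/def2-SVP in the gas phase.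

We begin the comparison with a second basis set on the same functional, where the saddle point stands at a 13.2 kcal/mol barrier in electronic energy above the reactant at its lowest located minimum at B3LYP-D3(BJ)/def2-TZVP//B3LYP-D3(BJ)/def2-SVP in the gas phase. In electronic energy in the gas phase, the change from B3LYP-D3(BJ)/def2-SVP to B3LYP-D3(BJ)/def2-TZVP//B3LYP-D3(BJ)/def2-SVP lowers the barrier, counted from the reactant at its lowest located minimum, by 2.0 kcal/mol. The step as a whole comes to a reaction energy of -29.1 kcal/mol in electronic energy between the reactant and the product, each at its lowest located minimum at B3LYP-D3(BJ)/def2-TZVP//B3LYP-D3(BJ)/def2-SVP in the gas phase.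

Now we keep the original basis set and change the functional, and the board gets a 17.9 kcal/mol barrier in electronic energy above the reactant at its lowest located minimum at PBE0-D3(BJ)/def2-SVP//B3LYP-D3(BJ)/def2-SVP in the gas phase. In electronic energy in the gas phase, the change from B3LYP-D3(BJ)/def2-SVP to PBE0-D3(BJ)/def2-SVP//B3LYP-D3(BJ)/def2-SVP raises the barrier, counted from the reactant at its lowest located minimum, by 2.7 kcal/mol. Beside it we note a reaction energy of -33.1 kcal/mol in electronic energy between the reactant and the product, each at its lowest located minimum at PBE0-D3(BJ)/def2-SVP//B3LYP-D3(BJ)/def2-SVP in the gas phase.

A third functional on that basis set brings a 21.0 kcal/mol barrier in electronic energy above the reactant at its lowest located minimum at ωB97X-D/def2-SVP//B3LYP-D3(BJ)/def2-SVP in the gas phase. In electronic energy in the gas phase, the change from B3LYP-D3(BJ)/def2-SVP to ωB97X-D/def2-SVP//B3LYP-D3(BJ)/def2-SVP raises the barrier, counted from the reactant at its lowest located minimum, by 5.8 kcal/mol. Its entry for the whole step is a reaction energy of -31.8 kcal/mol in electronic energy between the reactant and the product, each at its lowest located minimum at ωB97X-D/def2-SVP//B3LYP-D3(BJ)/def2-SVP in the gas phase.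

What about this third functional on the second basis set? Here the calculation has a 19.1 kcal/mol barrier in electronic energy above the reactant at its lowest located minimum at ωB97X-D/def2-TZVP//B3LYP-D3(BJ)/def2-SVP in the gas phase. In electronic energy in the gas phase, the change from B3LYP-D3(BJ)/def2-SVP to ωB97X-D/def2-TZVP//B3LYP-D3(BJ)/def2-SVP raises the barrier, counted from the reactant at its lowest located minimum, by 3.9 kcal/mol. The step there stands at a reaction energy of -29.4 kcal/mol in electronic energy between the reactant and the product, each at its lowest located minimum at ωB97X-D/def2-TZVP//B3LYP-D3(BJ)/def2-SVP in the gas phase.

Last on the board comes a level with its own functional and its own basis set, and it brings a 21.4 kcal/mol barrier in electronic energy above the reactant at its lowest located minimum at M06-2X/6-311+G(d,p)//B3LYP-D3(BJ)/def2-SVP in the gas phase. In electronic energy in the gas phase, the change from B3LYP-D3(BJ)/def2-SVP to M06-2X/6-311+G(d,p)//B3LYP-D3(BJ)/def2-SVP raises the barrier, counted from the reactant at its lowest located minimum, by 6.2 kcal/mol. For the whole step we close the column with a reaction energy of -26.0 kcal/mol in electronic energy between the reactant and the product, each at its lowest located minimum at M06-2X/6-311+G(d,p)//B3LYP-D3(BJ)/def2-SVP in the gas phase.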